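Read as drawn, the step is `[H]/N=[C:9](\C)[N:4](N)/[CH:5]=[N:2]/C>>[H]/N=[C:9](\C)[N:2](C)/[CH:5]=[N:4]/N`. On the left, C9 carries a methyl group and a doubly bonded nitrogen with one hydrogen, and its third bond runs to N4. N4 bears an amino group and is also joined to C5, a carbon with one hydrogen. C5 is doubly bonded to N2, which carries a methyl group of its own. On the right, C9 with the same two groups is attached to N2, and the amino group is still on N4. C9-N2 forms and N4-C9 breaks. N4-C5 rises to a double bond, and C5-N2 drops to a single bond. The carbon C9 passes from one nitrogen to the other across C5, and at the saddle point the reacting atoms form a ring of four atoms.

That saddle point and the minima on both sides were optimised at B3LYP-D3(BJ)/def2-SVP in the gas phase. Every other level in this discussion is a single point on those structures. Two matters are open. How high is the saddle point above the reactant minimum at each level? And how far apart do the levels put that height and the energy between the two ends of the path?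

Unless something else is named, an energy here is an electronic energy at B3LYP-D3(BJ)/def2-SVP in the gas phase, and a barrier is counted from the minimum at the reactant end of the path. The shifts come first. Set against B3LYP-D3(BJ)/def2-SVP, B3LYP/def2-SVP//B3LYP-D3(BJ)/def2-SVP moves the barrier, counted from the minimum at the reactant end of the path, by 0.5 kcal/mol, which counts as about the same, both in electronic energy in the gas phase. Next comes the other single point. Set against B3LYP-D3(BJ)/def2-SVP, M06-2X/def2-TZVP//B3LYP-D3(BJ)/def2-SVP moves the barrier, counted from the minimum at the reactant end of the path, by 0.3 kcal/mol, which counts as about the same, both in electronic energy in the gas phase.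

The heights themselves come in the same order of levels. In the calculation, keeping the structures of the saddle point and of the minima on both sides as B3LYP-D3(BJ)/def2-SVP gave them, the barrier in electronic energy above the minimum at the reactant end of the path in the gas phase is 53.0 kcal/mol at B3LYP-D3(BJ)/def2-SVP, 53.5 kcal/mol at B3LYP/def2-SVP and 52.7 kcal/mol at M06-2X/def2-TZVP.

The two ends of the path remain, the structure with C9 on N4 and the structure with C9 on N2. For the step as a whole, the calculation has a reaction energy of 2.3 kcal/mol in electronic energy between the minima at the two ends of the path at B3LYP-D3(BJ)/def2-SVP in the gas phase. In the order used above, the next entry is a reaction energy of 2.5 kcal/mol in electronic energy between the minima at the two ends of the path at B3LYP/def2-SVP//B3LYP-D3(BJ)/def2-SVP in the gas phase. The last is a reaction energy of 1.9 kcal/mol in electronic energy between the minima at the two ends of the path at M06-2X/def2-TZVP//B3LYP-D3(BJ)/def2-SVP in the gas phase.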